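On seeing `N1(C[c:8]2cc[c:11]([cH:1][c:7]2[O:5][CH2:3][CH:9]=[CH2:4])/C=C/C(c2ccc(F)cc2)=O)CCCCC1>>Fc1ccc(cc1)C(/C=C/[C:11]1=CC=[C:8]([C:7]([C@@H:1]1[CH2:4][CH:9]=[CH2:3])=[O:5])CN1CCCCC1)=O`, the forecaster thought the step would have to pay for breaking up the benzene ring. The drawing shows the Claisen rearrangement of an allyl aryl ether.

Read off the drawing, the reactant carries an allyl group on O5, attached through C3. C7 bears O5, C8 bears a piperidinylmethyl group, and C11 bears the unsaturated ketone side chain with its fluorophenyl ring. C1 is a ring carbon with one hydrogen, set between C7 and C11. One bond breaks, C3-O5, and one forms, C4-C1. Within the allyl unit, C9-C3 rises to a double bond and C4-C9 drops to a single bond. O5-C7 becomes a double bond. In the product C7-C1, C1-C11 and C7-C8 are drawn as single bonds, and C1 carries the allyl group and one hydrogen.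

The forecaster expected that cost to raise the barrier. It reasoned that an unsubstituted ring carbon at C1 would add no penalty at the new bond. The forecaster thought the ketone side chain on C11 would stay conjugated with the forming dienone. That acceptor should stabilise the transition state slightly, and the barrier should come down a little. The forecaster judged that the piperidinylmethyl group on C8 would have only a slight effect and no direct electronic role. It reasoned that in the gas phase nothing would stabilise a polarised transition state. The forecaster expected the transition state to be somewhat dissociative. It reasoned that the ring would resist, so that the forming C4-C1 bond would be the less advanced one. The weak allylic C3-O5 bond should be well stretched, and C4-C1 should come out somewhat longer than C3-O5.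

Energies and structures are those of OrbMol v2, a neural network potential. Gas-phase electronic energy is meant, measured from the path's first minimum.

For the overall change, the computation returns a reaction energy that comes to 4.5 kcal/mol between the two end minima. The climb comes out as a barrier of 34.3 kcal/mol, and the blind guess of 36.0 kcal/mol for the barrier ended up 1.7 kcal/mol too high. The path was followed from one initial conformer.

Now the bonds themselves. The Wiberg bond orders come from GFN2-xTB. At the transition state the allyl unit has a bond order of 1.46 for C9-C3 at the transition state and a bond order of 1.46 for C4-C9. The group that becomes the ketone shows a bond order of 1.40 for O5-C7. The ring bonds around it carry a bond order of 1.21 for C7-C1, a bond order of 1.20 for C1-C11 and a bond order of 1.17 for C7-C8. The bond being broken and the bond being made show a bond order of 0.36 for C3-O5 and a bond order of 0.38 for C4-C1.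

Lengths come next, beginning with the ether link. The reactant has C3-O5 measuring 1.43 Å in the path's first minimum. The saddle point shows C3-O5 measuring 2.01 Å in the transition structure, and the forecast of 2.15 Å for C3-O5 proved 0.14 Å too long. On the side of the new bond, the product has a C4-C1 separation of 1.56 Å in the path's last minimum. The optimised saddle point has a C4-C1 length of 2.12 Å at the saddle point, and the forecast of 2.35 Å for C4-C1 proved 0.23 Å too long. The potential approximates ωB97M-V in def2-TZVPD. A fit to DFT on related steps lowered the energy of the saddle point by three tenths of a kcal/mol.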